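`C[C:4](C)=[N+:6](C1CC1)[BH3-:9]>>C[CH:4](C)[N:6](C1CC1)[BH2:9]`

`CC(C)(C)[N+:6]([BH3-:9])=[C:4](C)C>>CC(C)(C)[N:6]([BH2:9])[CH:4](C)C`

Each of the two reactions drawn here, read from left to right, is a hydride shift from boron to carbon in the Lewis adduct of a borane and an imine.

In both reactions the core around the reacting atoms stays the same: boron B9, carrying three hydrogens, is bonded to nitrogen N6, and N6 is doubly bonded to C4, which bears two methyl groups. As drawn, N6 has a formal positive charge and B9 a formal negative one. Hydrogen H9 starts on B9 and ends on C4: H9-C4 forms, B9-H9 breaks, and C4-N6 drops to a single bond. The one group that is changed stands on N6, an atom bonded to both C4 and B9: cyclopropyl in the cyclopropyl member, tert-butyl in the tert-butyl member. The cyclopropyl group is a ring of three carbons, joined through one of them; the tert-butyl group is a carbon bearing three methyl groups. Each product is neutral as drawn: N6 holds an isopropyl group, whose central carbon is C4, the member's own group, and B9 with two hydrogens.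

Both levels are asked on one set of geometries, optimised at B3LYP-D3(BJ)/def2-SVP; the kind of energy and the medium stay the same throughout: electronic energy, in the gas phase; the two barriers have one kind of zero: the reactant at its lowest located minimum; no lower barrier is named where the two lie within 1.0 kcal/mol.

For the cyclopropyl member the barrier at B3LYP-D3(BJ)/def2-SVP is 25.4 kcal/mol, for the tert-butyl member it is 21.2 kcal/mol: the two lie 4.2 kcal/mol apart, and the tert-butyl member has the lower barrier.

The cyclopropyl member's barrier stands at 25.3 kcal/mol and the tert-butyl member's at 21.4 kcal/mol at B3LYP-D3(BJ)/def2-TZVP; the tert-butyl member's is the lower by 3.9 kcal/mol.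

Going from B3LYP-D3(BJ)/def2-SVP to B3LYP-D3(BJ)/def2-TZVP, the barrier of the cyclopropyl member moves by -0.1 kcal/mol, that of the tert-butyl member by +0.2 kcal/mol: the gap (the tert-butyl member's barrier less the cyclopropyl member's) goes from -4.2 kcal/mol to -3.9 kcal/mol and so moves by 0.3 kcal/mol.

Among 115 counted pairs that 80 reactions of the class form, 0.3 kcal/mol is the median size of a barrier's move and 0.3 kcal/mol that of a gap's; eight of ten gaps move by 0.6 kcal/mol or less; the order that is called at B3LYP-D3(BJ)/def2-SVP, in 75 pairs, stands at B3LYP-D3(BJ)/def2-TZVP in 72, is turned round in none and is too close to call in 3; this pair is among those counted.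

Where a further pair of the class comes in, carry the gap over from B3LYP-D3(BJ)/def2-SVP to B3LYP-D3(BJ)/def2-TZVP unchanged and allow 0.6 kcal/mol, which covers eight cases of ten; the barriers themselves move no further in this class: 0.3 kcal/mol in the median against 0.3 kcal/mol; what is counted is how the change of level carries through a pair, not the error of either level.

For this pair the gap's move is 0.3 kcal/mol: within the 0.6 kcal/mol of eight in ten; the order of the two holds, with the tert-butyl member the lower at B3LYP-D3(BJ)/def2-SVP as at B3LYP-D3(BJ)/def2-TZVP.

How often such an estimate holds was counted on some computed cases of the class; for further cases it may hold less often.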